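`C[Si](C)(C)[C-:7]([CH:5]=[CH2:6])[N+:8](C)=[CH2:4]>>C[Si](C)(C)[C:7]1=[CH:5][CH2:6][CH2:4][N:8]1C`

`COc1ccccc1[C-:7]([CH:5]=[CH2:6])[N+:8](C)=[CH2:4]>>COc1ccccc1[C:7]1=[CH:5][CH2:6][CH2:4][N:8]1C`

Each of the two reactions drawn here, read from left to right, is a 1,5-electrocyclisation of a C-vinyl azomethine ylide.

In the trimethylsilyl member and the 2-methoxyphenyl member alike, the reacting framework is an open chain of five atoms, C4, N8, C7, C5 and C6, with methylene ends at C4 and C6. N8 carries a methyl group, a positive formal charge and a double bond to C4; C7, bonded to N8, carries the negative formal charge; C5 and C6 form the vinyl group on C7. The new bond is C4-C6, which forms between the two chain ends and closes the ring. No bond breaks in the drawing. In the same step, C5-C6 drops to a single bond, N8-C4 drops to a single bond, and C7-C5 rises to a double bond. The one group that differs stands directly on C7, the middle atom of the chain, which is no end of the new bond: the trimethylsilyl member has silicon with three methyl groups there, the 2-methoxyphenyl member a benzene ring with a methoxy group on the ring carbon next to the point of attachment. Each product is a neutral five-membered ring with one nitrogen atom and one carbon-carbon double bond, and it keeps the varied group on the doubly bonded carbon next to nitrogen.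

For either member a barrier is the height above the reactant at its lowest located minimum; which barrier is the lower is said only for gaps over 1.0 kcal/mol; the numbers compared are electronic energies at B3LYP-D3(BJ)/def2-SVP; each structure is the one optimised in the gas phase, and the solvent model is laid on it by a single point.

For the trimethylsilyl member the barrier in the gas phase is 9.2 kcal/mol, for the 2-methoxyphenyl member it is 12.0 kcal/mol: the two lie 2.8 kcal/mol apart, and the trimethylsilyl member has the lower barrier.

The trimethylsilyl member's barrier stands at 9.9 kcal/mol and the 2-methoxyphenyl member's at 11.9 kcal/mol in a conductor-like polarizable continuum model of acetonitrile: the trimethylsilyl member has the lower one, by 2.0 kcal/mol.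

With the change of medium the trimethylsilyl member's barrier moves by +0.7 kcal/mol and the 2-methoxyphenyl member's by -0.1 kcal/mol: the gap (the 2-methoxyphenyl member's barrier less the trimethylsilyl member's) goes from +2.8 kcal/mol to +2.0 kcal/mol and so moves by 0.8 kcal/mol.

Taking the counted pairs of the class together, 123 pairs of 79 reactions, barriers move by 0.3 kcal/mol in the median, gaps by 0.2 kcal/mol, each taken without its sign; in eight of ten pairs the gap moves by 1.0 kcal/mol at most; where the gap is called in the gas phase, in 61 pairs, the order holds in the conductor-like model of acetonitrile in 44, turns in none and is too close to call in 17; this pair is among those counted.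

For a further pair of this class, the gap in the conductor-like model of acetonitrile is usually found within 1.0 kcal/mol of the gap in the gas phase; the barriers themselves move somewhat further: 0.3 kcal/mol in the median against 0.2 kcal/mol, less than twice as far; these numbers are on the change of medium alone, not on how true the continuum model is.

For this pair the gap's move is 0.8 kcal/mol: within the 1.0 kcal/mol of eight in ten; the order of the two holds, with the trimethylsilyl member the lower in the gas phase as in the conductor-like model of acetonitrile.

How often such an estimate holds was counted on some computed cases of the class; for further cases it may hold less often.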